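In `FC(F)[C:8]#[N+:1][S-:2].c1csc([CH:5]=[O:7])c1>>FC(F)[C:8]1=[N:1][S:2][O:7][C@H:5]1c1cccs1`, the bonds to be made are C8-C5 and S2-O7. As drawn, from left to right, this step is a 1,3-dipolar cycloaddition of a nitrile sulfide to a carbonyl group. This way round is one of two ways in which these two partners could add; calculation alone does not settle which way such partners take in an experiment.

The nitrile sulfide `FC(F)[C:8]#[N+:1][S-:2]` is an open chain of C8, N1 and S2, drawn with a triple bond between C8 and N1, a formal positive charge on N1 and a formal negative charge on S2. A difluoromethyl group stands on C8. The aldehyde `c1csc([CH:5]=[O:7])c1` has its carbonyl carbon C5 attached to a thiophene ring, at the ring carbon next to the ring sulfur, and C5 carries one hydrogen. The drawing shows no bond that breaks outright: C8-N1 becomes a double bond, and C5-O7 drops to a single bond. The product `FC(F)[C:8]1=[N:1][S:2][O:7][C@H:5]1c1cccs1` is an uncharged five-membered ring of C8, N1, S2, O7 and C5. In this ring C5 is a stereocentre, bearing hydrogen, the thiophene ring, O7 and C8, and it is drawn with one configuration.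

Every barrier is taken from the separated molecules; the geometries are those optimised in the gas phase, and a solvent model enters by single-point energies on them; the barriers told here are electronic energies, all at B3LYP-D3(BJ)/def2-SVP. This step has a barrier of 13.5 kcal/mol in the gas phase and one of 16.2 kcal/mol in a conductor-like polarizable continuum model of acetonitrile, a shift of +2.7 kcal/mol with the change of medium. Among the steps counted for the class, 49 in all, eight of ten shifts lie from +2.1 kcal/mol to +5.4 kcal/mol, around a median of +3.8 kcal/mol; this step, itself not counted, lies within that span; most steps with a note of their own were left out of such counts, and so was this one. With a further step of the class in view, the estimate of the barrier in the conductor-like model of acetonitrile is the value in the gas phase plus 3.8 kcal/mol, plus or minus 1.7 kcal/mol, the span's greatest distance from the median; the margin is as wide as the shift scatters in the class and says nothing of a model's accuracy. For the step at hand, 13.5 kcal/mol plus 3.8 kcal/mol gives 17.3 kcal/mol, beside 16.2 kcal/mol computed in the conductor-like model of acetonitrile; the two lie 1.1 kcal/mol apart, inside the margin; without the 3.8 kcal/mol of the rule the gap is 2.7 kcal/mol.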